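`CCC[SiH2:4][N:2](C)[C:5](C)=[O:1]`

Take the drawing at its word and no further. Si4 carries a propyl group and two hydrogens, and it is bonded to N2. N2 carries a methyl group and is joined to C5. C5 carries another methyl group and the double bond to O1. So O1 lies two bonds from N2 and three from Si4. The reaction as drawn is `CCC[SiH2:4][N:2](C)[C:5](C)=[O:1]>>CCC[SiH2:4][O:1]/[C:5](C)=[N:2]/C`.

As drawn, from left to right, this step is a 1,3-shift of a silyl group from nitrogen to oxygen. Charges are IAO charges and bond orders are Wiberg bond orders in the IAO basis. In the drawing Si4-O1 forms and Si4-N2 breaks, N2-C5 rises to a double bond and C5-O1 drops to a single bond.

What would one expect from the structures alone? The forecaster reasoned that silicon would readily expand its coordination. It argued that the lone pair on N2 would make O1 nucleophilic. It expected O1 to bond to Si4 while Si4-N2 was still largely intact. The forecaster concluded that Si4-O1 would change earlier along the path, and that Si4-N2 would then release. It pictured one concerted passage over a single transition state. The forecaster expected that transition state to be central. It thought that the bridging of Si4 between N2 and O1 and the partial loss of delocalization between N2 and O1 would set the barrier.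

None of that is to be taken on trust, so test it against the path, starting from the reactant end. Si4 is the atom to watch. The setting, unless another is named: electronic energy, B3LYP-D3(BJ)/def2-SVP, the gas phase, with a barrier measured from the minimum at the reactant end of the path.

What do Si4-O1 and Si4-N2 measure near the start of the stretch? 3% of the way along the stretch of the path in which the bonds change, the electronic energy at B3LYP-D3(BJ)/def2-SVP in the gas phase lies 4.3 kcal/mol above the minimum at the reactant end of the path; Si4-O1 measures 2.50 Å (bond order 0.10), Si4-N2 measures 1.81 Å (0.76).

Where, then, does the transition state lie? The transition state lies at 44% of the stretch of the path in which the bonds change.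

How high is that pass? The calculation gives a barrier of 12.3 kcal/mol above the minimum at the reactant end of the path, in electronic energy at ωB97M-V/def2-TZVP//B3LYP-D3(BJ)/def2-SVP in the gas phase. The path itself has a barrier of 14.5 kcal/mol above the minimum at the reactant end of the path, in electronic energy at B3LYP-D3(BJ)/def2-SVP in the gas phase. The blind forecast of 22.0 kcal/mol for the barrier in electronic energy above the minimum at the reactant end of the path at B3LYP-D3(BJ)/def2-SVP in the gas phase was 7.5 kcal/mol too high.

How far have the bonds come at the saddle point? The blind forecast that the transition state would be central holds: judged by how far the bond changes have come at the transition state, 49% on average (under 40% early, over 60% late), the transition state is central; the per cent of the stretch says where it lies on the way, which is another measure.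

Do Si4-O1 and Si4-N2 change together or one after the other? The blind forecast that Si4-O1 would change before Si4-N2 along the path has the numbers leaning its way: they put Si4-O1 ahead, though not by enough on every measure for a firm call. Si4-O1 reaches half of its change at 40% of the stretch of the path in which the bonds change, and Si4-N2 reaches half of its change at 49% of that stretch.

And how many stages does the path have? The blind forecast that the path would run in one stage holds: the path runs in one stage.

Past the transition state, what do Si4-O1 and Si4-N2 measure? 74% of the way along the stretch of the path in which the bonds change, the electronic energy at B3LYP-D3(BJ)/def2-SVP in the gas phase lies 10.1 kcal/mol above the minimum at the reactant end of the path; Si4-O1 measures 1.78 Å (bond order 0.63), Si4-N2 measures 2.29 Å (0.23). The path goes on beyond the point at 74% of that stretch: the energy there is still 4.8 kcal/mol above the minimum at the product end of the path. The step carries a reaction energy of 5.3 kcal/mol between the minima at the two ends of the path, in electronic energy at B3LYP-D3(BJ)/def2-SVP in the gas phase.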